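Which bonds change in the step `N#C[C@H:3]([F:8])[CH2:1][SiH3:2]>>N#C[CH:3]=[CH2:1].[F:8][SiH3:2]`, and which molecules stand on its two sides? C3 carries the fluorine F8, the cyano group and one hydrogen, and it is drawn as a stereocentre with a defined configuration; its neighbour C1 is a methylene carbon that carries the silyl group through Si2. The step drawn here, read from left to right, is a four-centre beta-elimination of a 2-substituted ethylsilane. The reactant `N#C[C@H:3]([F:8])[CH2:1][SiH3:2]` is a single open-chain nitrile. The product side holds two separate molecules. The first, `[CH2:1]=[CH:3]C#N`, is an alkene in which C3 bears the cyano group and one hydrogen, and C1 is a methylene end. The second, `[F:8][SiH3:2]`, is a fluorosilane in which Si2 bears F8 and three hydrogens. The Si2-F8 bond is new on the product side. Si2-C1 and C3-F8 are gone. C1-C3 rises to a double bond. C3 is no stereocentre in the alkene as drawn. Only the level of the energy changes: the geometries are those of B3LYP-D3(BJ)/def2-SVP; the energies are electronic, in the gas phase; each reaction energy is taken between the separate, relaxed molecules of the two sides. The reaction energy of this step is -13.7 kcal/mol at B3LYP-D3(BJ)/def2-SVP, -22.6 kcal/mol at B3LYP-D3(BJ)/def2-TZVP: a shift of -8.9 kcal/mol. Over 158 counted steps of this class, the median shift is -4.9 kcal/mol and eight of ten fall between -9.4 kcal/mol and -3.4 kcal/mol; this step, one of those counted, lies inside that span. With a further step of this class in hand, take 4.9 kcal/mol off its reaction energy at B3LYP-D3(BJ)/def2-SVP to estimate the one at B3LYP-D3(BJ)/def2-TZVP; the margin is 4.5 kcal/mol, that span's farthest reach from its median; the margin tells how well the one level can stand in for the other in this class, not how accurate either is. Applied to this step, the rule turns -13.7 kcal/mol into -18.6 kcal/mol (less 4.9 kcal/mol); at B3LYP-D3(BJ)/def2-TZVP the calculation gives -22.6 kcal/mol, a gap of 4.0 kcal/mol, inside the margin.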